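`CC[CH:9]=[N+:3]=[N-:7].CCC[C:8]#[C:6]C`

Which way round do these two molecules join, and what does the calculation say about the two ways?

Begin with the ring of five atoms in which the bonds change. Three of them, C9, N3 and N7, belong to `CC[CH:9]=[N+:3]=[N-:7]`, and the other two, C6 and C8, belong to `CCC[C:8]#[C:6]C`. Keep your eye on the labels as you read; they are only names for atoms. In the three-atom chain, C9 carries an ethyl group and a hydrogen, N3 stands in the middle with a formal positive charge, and N7 stands at the end with a formal negative charge. In the triple bond, C6 carries a methyl group and C8 a propyl group. Each end of the chain needs a carbon of the triple bond, and there are two ways to share them out.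

Here is the fork. Path 1 is `CC[CH:9]=[N+:3]=[N-:7].CCC[C:8]#[C:6]C>>CCC[C:8]1=[C:6](C)[C@@H:9](CC)[N:3]=[N:7]1`. On it, C9-C6 forms and N7-C8 forms, and the product is `CCC[C:8]1=[C:6](C)[C@@H:9](CC)[N:3]=[N:7]1`, with the methyl-bearing C6 bound to C9 and the propyl-bearing C8 bound to N7. Path 2 is `CC[CH:9]=[N+:3]=[N-:7].CCC[C:8]#[C:6]C>>CCC[C:8]1=[C:6](C)[N:7]=[N:3][C@H:9]1CC`. Here the partners swap: C9-C8 forms and N7-C6 forms, and the product is `CCC[C:8]1=[C:6](C)[N:7]=[N:3][C@H:9]1CC`, with the propyl-bearing C8 bound to C9 and the methyl-bearing C6 bound to N7. Take your time over these two drawings and walk round each ring. On path 1 the walk runs N7, N3, C9, C6, C8; on path 2 it runs N7, N3, C9, C8, C6. Each product holds a five-membered ring with the ethyl group on C9. In each, C9-N3 drops to a single bond and the triple bond between C6 and C8 drops to a double bond.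

Three questions are open. How far have the new bonds come when each path reaches its transition state? How high is each barrier? Does either path stand apart from the other, at the transition state or in the product?

Take the bonds. The bond orders are of Wiberg's kind, in the IAO basis, at B3LYP-D3(BJ)/def2-SVP. Now walk along path 1. C9-C6 has made 29% of its change in bond order at the transition state of path 1, and N7-C8 has made 23% of its change in bond order. Now walk along path 2, where the new bonds join the carbons the other way round. C9-C8 has made 29% of its change in bond order at the transition state of path 2, and N7-C6 has made 22% of its change in bond order. Set beside each other, the two paths are about the same in the mean share of their change in bond order that the two forming bonds have made and the synchronicity, all at the transition state. Where on the way from reactants to product does the saddle point stand? The transition state is early in both paths.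

Now the energy, and a word on how it is counted. Here the level is ωB97M-V/def2-TZVP//B3LYP-D3(BJ)/def2-SVP in the gas phase, energies are told in electronic energy and a barrier is measured from the separated molecules, save where something else is named. Both paths begin from the same two molecules, and the barrier in electronic energy above the separated molecules at ωB97M-V/def2-TZVP//B3LYP-D3(BJ)/def2-SVP in the gas phase on path 1, 17.4 kcal/mol, and that on path 2, 17.1 kcal/mol, are about the same. That brings us to the gap: the barrier in electronic energy above the separated molecules at ωB97M-V/def2-TZVP//B3LYP-D3(BJ)/def2-SVP in the gas phase of path 2 and that of path 1 lie 0.3 kcal/mol apart, which counts as about the same. Can we name one path on that basis? Path 2 and path 1 lie too close to name a winner.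

What about the far side of each path, the two products we drew? The reaction energy in electronic energy between the separate, relaxed molecules of the two sides at ωB97M-V/def2-TZVP//B3LYP-D3(BJ)/def2-SVP in the gas phase on path 1, -58.8 kcal/mol, and that on path 2, -59.1 kcal/mol, are about the same.

One view of the two transition states remains. The barrier in electronic energy above the separated molecules at B3LYP-D3(BJ)/def2-SVP in the gas phase on path 1, 14.3 kcal/mol, and that on path 2, 14.0 kcal/mol, are about the same.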